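I start with what is drawn. The first molecule is `C/[N+:3]([CH2-:5])=[CH:8]/C#N`. N3 carries the formal positive charge and a methyl group. On one side of N3 sits C5, a methylene end with the formal negative charge. On the other side sits C8, drawn with a double bond to N3 and bearing a cyano group. The second molecule is `C1[CH:4]=[CH:6]1`, a three-membered ring whose double bond joins C4 and C6, with one methylene carbon closing the ring.

Now the product, `C[N:3]1[CH2:5][C@H:6]2C[C@H:4]2[C@H:8]1C#N`. C8-C4 forms. C5-C6 forms. C4-C6 drops to a single bond, and so does N3-C8. The three-membered ring stays intact, and a five-membered ring holding the nitrogen is fused onto it. The calculation locates an exo transition state for this step.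

How high is the barrier? And from where do I count it? I need a convention before any energy. I fix it now: the level is ωB97M-V/def2-TZVP//B3LYP-D3(BJ)/def2-SVP in the gas phase and the energies are given in electronic energy, unless something else is named; a barrier is counted from the separated molecules.

For this saddle point the calculation yields a barrier of -1.8 kcal/mol in electronic energy above the separated molecules at ωB97M-V/def2-TZVP//B3LYP-D3(BJ)/def2-SVP in the gas phase.

Is there a second starting point for the count? What does the climb look like from there? Counted that way I have a barrier of 2.4 kcal/mol in electronic energy above the complex of the two partners at ωB97M-V/def2-TZVP//B3LYP-D3(BJ)/def2-SVP in the gas phase.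

How far apart do the two zeros lie at the level of the geometry itself? There, counted from the complex of the two partners the barrier in electronic energy at B3LYP-D3(BJ)/def2-SVP in the gas phase is 5.8 kcal/mol higher than counted from the separated molecules. The depth of the complex is no sharp number here: in a double-zeta basis close partners borrow each other's basis functions, and that lowers both the complex and the transition state by a few kcal/mol against the separated molecules.

Next I keep the geometries and change the level. Side by side, the barrier in electronic energy above the separated molecules in the gas phase, always with the saddle point and the minima on both sides as optimised at B3LYP-D3(BJ)/def2-SVP, comes to -4.4 kcal/mol at B3LYP-D3(BJ)/def2-SVP, -3.1 kcal/mol at PBE0-D3(BJ)/def2-TZVP, -2.9 kcal/mol at ωB97X-D/def2-SVP, -0.8 kcal/mol at ωB97X-D/def2-TZVP and -1.8 kcal/mol at ωB97M-V/def2-TZVP. I take the shifts one at a time. To begin, set against B3LYP-D3(BJ)/def2-SVP, PBE0-D3(BJ)/def2-TZVP//B3LYP-D3(BJ)/def2-SVP raises the barrier, counted from the separated molecules, by 1.4 kcal/mol, both in electronic energy in the gas phase. Next, set against B3LYP-D3(BJ)/def2-SVP, ωB97X-D/def2-SVP//B3LYP-D3(BJ)/def2-SVP raises the barrier, counted from the separated molecules, by 1.6 kcal/mol, both in electronic energy in the gas phase. Then, set against B3LYP-D3(BJ)/def2-SVP, ωB97X-D/def2-TZVP//B3LYP-D3(BJ)/def2-SVP raises the barrier, counted from the separated molecules, by 3.6 kcal/mol, both in electronic energy in the gas phase.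

The medium is what remains. For acetonitrile, going from the gas phase to the SMD (solvation model based on density) continuum model of acetonitrile at B3LYP-D3(BJ)/def2-SVP, in electronic energy, raises the barrier, counted from the separated molecules, by 1.4 kcal/mol. For toluene, going from the gas phase to the SMD (solvation model based on density) continuum model of toluene at B3LYP-D3(BJ)/def2-SVP, in electronic energy, raises the barrier, counted from the separated molecules, by 1.5 kcal/mol.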